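Read the two reactions as drawn. The methyl member is `[H]/[N:2]=[N:6]\C.C[CH:9]([NH2:8])[NH2:3]>>[H]/[N:3]=[CH:9]\C.C[N:6]([NH2:2])[NH2:8]`, and the hydrogen member is `C[CH:9]([NH2:3])[NH2:8].[H]/[N:2]=[N:6]\[H]>>[H]/[N:3]=[CH:9]\C.[NH2:2][NH:6][NH2:8]`. In both, the diamine `C[CH:9]([NH2:8])[NH2:3]` meets a diazene. The diamine carbon C9 carries a methyl group, a hydrogen and two amino nitrogens, N3 and N8. The diazene nitrogens are N2 and N6. Two bonds form, N2-H3 and N6-N8. Two bonds break, that between N3 and H3 and that between C9 and N8. The products are the imine `[H]/N=C\C` and a chain of three nitrogens. The reacting atoms make a ring of six atoms at the transition state.

The one change sits directly on N6, the atom that receives the new bond to N8. In `[H]/[N:2]=[N:6]\C` N6 carries a methyl group, in `[H]/[N:2]=[N:6]\[H]` a hydrogen. N2 has a hydrogen in both.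

The forecaster reasoned that a methyl group on N6 would push electron density onto that nitrogen. It thought that N6 would then accept the lone pair of N8 less willingly. The forecaster also pictured the methyl group close to the substituted carbon fragment in the ring, where it would get in the way of the approach of N8. It judged both effects to be small, but expected them to point the same way. The forecaster saw no gain on the product side that could offset them. It therefore expected the hydrogen member to have the lower barrier, with a gap of limited size.

For the energies, the level is B3LYP-D3/TZVP in the gas phase and the energies are given in electronic energy, unless something else is named; a barrier is counted from the separate reactants, each as the data set optimised it on its own. The energies are the RGD1 data set's own, at B3LYP-D3/TZVP; the set assigned each saddle point to its reaction with a trained classifier and reports no path followed from any of them at a DFT level; bond orders and charges are ours, at B3LYP-D3(BJ)/def2-SVP on the data set's geometries. On which member comes in below the other: the blind forecast that the hydrogen member would have the lower barrier holds: the barrier in electronic energy at B3LYP-D3/TZVP in the gas phase (above the separate reactants, each as the data set optimised it on its own) for the hydrogen member, 47.4 kcal/mol, is lower than that for the methyl member, 51.0 kcal/mol. As for the size of the gap, the blind forecast of 3.0 kcal/mol for the gap by which the hydrogen member would lie below the other, both barriers taken in electronic energy at B3LYP-D3/TZVP in the gas phase (above the separate reactants, each as the data set optimised it on its own), came out 0.6 kcal/mol too small, which counts as a hit. Computed directly, the barrier in electronic energy at B3LYP-D3/TZVP in the gas phase (above the separate reactants, each as the data set optimised it on its own) of the methyl member lies 3.6 kcal/mol above that of the hydrogen member.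

Now the two saddle points, bond by bond; by bond order is meant the Wiberg bond order in the IAO basis, at B3LYP-D3(BJ)/def2-SVP on the data set's geometries. The changed group stands on N6. The bond to ask about at once is N6-N8: the share of its change in bond order that N6-N8 has made at the transition state of the hydrogen member, 58%, and that at the transition state of the methyl member, 58%, are about the same. N8 gives up its bond to C9, and there the share of its change in bond order that C9-N8 has made at the transition state of the hydrogen member, 40%, and the share of its change in bond order that N8-C9 has made at the transition state of the methyl member, 39%, are about the same. Across the ring sits the hydrogen transfer. For the new bond to N2, the share of its change in bond order that N2-H3 has made at the transition state of the hydrogen member, 62%, and that at the transition state of the methyl member, 64%, are about the same. For the bond that H3 leaves, the share of its change in bond order that N3-H3 has made at the transition state of the hydrogen member, 63%, and the share of its change in bond order that H3-N3 has made at the transition state of the methyl member, 65%, are about the same.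

Within each member, at the transition state of the methyl member, N2-H3 is further along than N8-C9, and N2-H3 is further along than C9-N8 at the transition state of the hydrogen member. In the hydrogen member alone, at the transition state of the hydrogen member, N3-H3 and N6-N8 are about equally far along. Averaged over the four bonds, the mean share of their change in bond order that the four forming and breaking bonds have made at the transition state of the hydrogen member, 56%, and that at the transition state of the methyl member, 56%, are about the same. On how evenly the bonds change, the synchronicity at the transition state of the hydrogen member, 0.90, and that at the transition state of the methyl member, 0.90, are about the same. By position, the transition state is central in both members.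

What remains is the product side, where the reaction energy in electronic energy at B3LYP-D3/TZVP in the gas phase (between the molecules of the two sides, each as the data set optimised it on its own) for the hydrogen member, 8.9 kcal/mol, is lower than that for the methyl member, 15.4 kcal/mol.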